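Look at the two structures with me, the way the forecaster did. On seeing `CC(C)=CC(=O)CN` and `CC(C)(C=C=O)CN`, the forecaster thought of a shift of a saturated carbon across a three-carbon unit. You can read the skeleton off the labelled reaction `C[C:7](C)=[CH:2][C:9](=O)[CH2:8]N>>C[C:7](C)([CH:2]=[C:9]=O)[CH2:8]N`. C8 is the methylene carbon that bears the amino group, C9 is the carbonyl carbon, C2 is the alkene carbon beside it, and C7 is the alkene carbon with the two methyl groups. C8-C9 breaks and C8-C7 forms. C7-C2 drops to a single bond, and C9-C2 rises to a double bond. The four reacting atoms make up a ring of four at the transition state.

What did the forecaster make of this? The forecaster pictured C8 bridging the two ends of the three-carbon unit, with the old and the new bond both expected to be long and partial. The forecaster reasoned that a migrating tetravalent carbon could not bond well to both ends at once. It reasoned that the amino group would give no real help, since it mistakenly thought the group was not conjugated to either changing bond; in fact the nitrogen sits on C8, so its lone pair can overlap with the breaking and forming bonds. The forecaster judged that making C7 a quaternary centre would be a further penalty. From these costs it expected a very high barrier. And the look of the saddle point? The forecaster argued that losing the enone conjugation should make the product the costlier side, so that the transition state would be late. The forecaster concluded that the new bond would already be fairly short, and that the old bond would be stretched a little beyond it.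

Now to the optimised structure, geometry at the start. How long is the new bond at the saddle point? The calculation finds C8-C7 measuring 2.29 Å at the transition state, against C8-C7 measuring 1.54 Å at the product end of the path. The blind forecast of 2.15 Å for C8-C7 at the transition state was 0.14 Å too short, which counts as a hit. Turn next to the bond that C8 gives up. It starts with C8-C9 measuring 1.53 Å at the reactant end of the path, and the saddle point shows C8-C9 measuring 1.95 Å at the transition state. On this length, the forecast of 2.25 Å for C8-C9 was 0.30 Å too long.

How far have the bonds come? A word on definitions: the bond orders are of Wiberg's kind, in the IAO basis and the charges are IAO charges, at B3LYP-D3(BJ)/def2-SVP. In the computed structure C8-C7 has covered 28% of the way to its product bond order at the transition state, and C8-C9 has covered 47% of the way to its product bond order. For the pair, on average the two forming and breaking bonds stand at 38% of their change in bond order. As for where the saddle point lies on the path, the blind forecast that the transition state would be late does not hold: the saddle point is early.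

One question is left for you: how high is the climb? Here is the convention: energies are given in electronic energy at ωB97M-V/def2-TZVP//B3LYP-D3(BJ)/def2-SVP in the gas phase, unless something else is named, and a barrier is counted from the minimum at the reactant end of the path. For this shift the calculation gives an 80.9 kcal/mol barrier in electronic energy above the minimum at the reactant end of the path at ωB97M-V/def2-TZVP//B3LYP-D3(BJ)/def2-SVP in the gas phase. The height of the climb: the blind forecast of 58.0 kcal/mol for the barrier in electronic energy above the minimum at the reactant end of the path at ωB97M-V/def2-TZVP//B3LYP-D3(BJ)/def2-SVP in the gas phase was 22.9 kcal/mol too low.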